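Before any bond is drawn, what do the frontier orbitals of the two molecules offer? Of the two, partner A is `CC(=O)[C:4]#[N+:1][S-:9]`, which bears N1, C4 and S9, and partner B is `[O:3]=[CH:5]c1cccs1`, which bears O3 and C5. Partner A has the HOMO of partner A at -6.5 eV at B3LYP-D3(BJ)/def2-SVP and the LUMO of partner A at -2.7 eV at B3LYP-D3(BJ)/def2-SVP. Partner B has the HOMO of partner B at -7.1 eV at B3LYP-D3(BJ)/def2-SVP and the LUMO of partner B at -2.1 eV at B3LYP-D3(BJ)/def2-SVP. Does one pairing of a filled orbital with an empty one stand apart from the other? The gap from the HOMO of partner A to the LUMO of partner B at B3LYP-D3(BJ)/def2-SVP, 4.5 eV, and the gap from the HOMO of partner B to the LUMO of partner A at B3LYP-D3(BJ)/def2-SVP, 4.4 eV, are about the same.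

The step as drawn is `CC(=O)[C:4]#[N+:1][S-:9].c1csc([CH:5]=[O:3])c1>>CC(=O)[C:4]1=[N:1][S:9][O:3][C@@H:5]1c1cccs1`. As drawn, from left to right, this step is a 1,3-dipolar cycloaddition of a nitrile sulfide to a carbonyl group. This way round is computed here as a rival to the other one; whether partners of these two kinds take it in an experiment is not said here.

Now the structures. C4 carries the acetyl group and is joined to N1, and N1 is joined to S9. N1 has a formal positive charge and S9 a formal negative one. C5 is the aldehyde carbon, with the thiophene ring on it, and O3 is its oxygen. Two bonds form: C4-C5 and S9-O3. C5-O3 drops to a single bond. C4-N1 is drawn triple on the left and double on the right. The product carries a five-membered ring.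

How far apart do the reacting atoms stand at the transition state? The optimised structure has 1.90 Å for C4-C5 and 2.48 Å for S9-O3 at the transition state. Further along the path come C4-C5 at 1.54 Å at the product end of the path and S9-O3 at 1.72 Å.

How much bonding do those distances stand for? Charges are IAO charges and bond orders are Wiberg bond orders in the IAO basis, at B3LYP-D3(BJ)/def2-SVP. C4-C5 has made 49% of its change in bond order at the transition state, and S9-O3 has made 32% of its change in bond order. Which of the two new bonds has come further? At the transition state, C4-C5 is further along than S9-O3. And the two multiple bonds of the partners? The saddle point has a C4-N1 bond order of 1.94 at the transition state and a C5-O3 bond order of 1.47. Where, then, does this structure lie between the two ends? This is a central transition state.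

What motion carries the structure across the saddle point? It has a single imaginary frequency of 415i cm-1, and of the stretching of the two forming bonds in the imaginary mode, C4-C5 makes up 82%.

The orbital gaps left open which way electrons go, so what do the charges say? Partner A has given up 0.15 e of charge at the transition state, and partner B has taken up 0.15 e of charge at the transition state.

Does anything stand between the two ends of the path? The path has a single stage.

Only the energies remain open: how high is the climb, and where does it end? The level is M06-2X/def2-TZVP//B3LYP-D3(BJ)/def2-SVP in the gas phase and the energies are given in free energy (low modes after Grimme, 1 atm), unless something else is named; a barrier is counted from the complex of the two partners. The calculation finds a barrier in free energy (low modes after Grimme, 1 atm) above the complex of the two partners at M06-2X/def2-TZVP//B3LYP-D3(BJ)/def2-SVP in the gas phase that comes to 23.9 kcal/mol. The step closes with a -15.7 kcal/mol reaction energy in free energy (low modes after Grimme, 1 atm) between the minima at the two ends of the path at M06-2X/def2-TZVP//B3LYP-D3(BJ)/def2-SVP in the gas phase.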